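`CCC(=O)/[C:9](C)=[S+:1]/[O-:6].FC(F)(F)[C:5]#[CH:4]`

Five atoms, C9, S1, O6, C5 and C4, make up the ring of reacting atoms at the saddle point of `CCC(=O)/[C:9](C)=[S+:1]/[O-:6].FC(F)(F)[C:5]#[CH:4]>>CCC(=O)[C@:9]1(C)[S:1][O:6][C:5](C(F)(F)F)=[CH:4]1`. The step drawn here, read from left to right, is a 1,3-dipolar cycloaddition of a sulfine (a thiocarbonyl oxide) to an alkyne. This sulfine has two forms, and this step starts from the one with the larger group on carbon across from the oxygen; its barrier and reaction energy count from that form alone.

What can be read off the structures alone? C9 carries a methyl group and a carbonyl group that ends in an ethyl group, and it is doubly bonded to S1, which holds O6. In the alkyne, C5 carries the trifluoromethyl group and C4 carries a hydrogen. On the right of the arrow, C9-C4 is a new bond and O6-C5 is a new bond. C9-S1 drops to a single bond. C4-C5, a triple bond on the left, is a double bond on the right.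

The drawing says nothing about the energy, and a careful reader asks what stands behind any such number. The saddle point and the minima on both sides were optimised at B3LYP-D3(BJ)/def2-SVP in the gas phase, and every other level here is a single point on those structures. How high is the barrier at each level? How far apart do these levels place it? Those questions need terms that are plain from the start: unless something else is named, an energy here is an electronic energy at B3LYP-D3(BJ)/def2-SVP in the gas phase and a barrier is counted from the separated molecules.

Start with the level that keeps the basis set of the geometry's own level. In electronic energy in the gas phase, the change from B3LYP-D3(BJ)/def2-SVP to B3LYP/def2-SVP//B3LYP-D3(BJ)/def2-SVP raises the barrier, counted from the separated molecules, by 8.5 kcal/mol. What happens when functional and basis set both change? In electronic energy in the gas phase, the change from B3LYP-D3(BJ)/def2-SVP to PBE0-D3(BJ)/def2-TZVP//B3LYP-D3(BJ)/def2-SVP raises the barrier, counted from the separated molecules, by 6.8 kcal/mol. The last level keeps that second basis set and names another functional. In electronic energy in the gas phase, the change from B3LYP-D3(BJ)/def2-SVP to ωB97X-D/def2-TZVP//B3LYP-D3(BJ)/def2-SVP raises the barrier, counted from the separated molecules, by 12.7 kcal/mol.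

A shift alone leaves the height itself open, and the heights have to be stated in the same order: keeping the structures of the saddle point and of the minima on both sides as B3LYP-D3(BJ)/def2-SVP gave them, the barrier in electronic energy above the separated molecules in the gas phase is 13.2 kcal/mol at B3LYP-D3(BJ)/def2-SVP, 21.7 kcal/mol at B3LYP/def2-SVP, 20.0 kcal/mol at PBE0-D3(BJ)/def2-TZVP and 25.9 kcal/mol at ωB97X-D/def2-TZVP.

What remains to be known is the energy between the two ends of the step, and whether each level places the product beneath the separated reactants. The geometry's own level returns a -63.9 kcal/mol reaction energy between the separate, relaxed molecules of the two sides, in electronic energy at B3LYP-D3(BJ)/def2-SVP in the gas phase. Next comes a -56.9 kcal/mol reaction energy between the separate, relaxed molecules of the two sides, in electronic energy at B3LYP/def2-SVP//B3LYP-D3(BJ)/def2-SVP in the gas phase. The calculation then arrives at a -54.2 kcal/mol reaction energy between the separate, relaxed molecules of the two sides, in electronic energy at PBE0-D3(BJ)/def2-TZVP//B3LYP-D3(BJ)/def2-SVP in the gas phase. The final entry is a -51.1 kcal/mol reaction energy between the separate, relaxed molecules of the two sides, in electronic energy at ωB97X-D/def2-TZVP//B3LYP-D3(BJ)/def2-SVP in the gas phase.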